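`CC1(C)CCC[C@@]2(C)C3=C(CC[C@H]12)C[C@@]1(O)C[C@@H]3C(=O)[C:7]1=[CH2:9].C[CH:1]C`

The substrate carries a methylene group, C9, joined by a double bond to the ring carbon C7. C9 holds only its two hydrogens. C7 has two further neighbours: a carbonyl carbon and a ring carbon that bears a hydroxyl group. The other partner is the isopropyl radical, whose C1 bears two methyl groups and one hydrogen. The step as drawn is `CC1(C)CCC[C@@]2(C)C3=C(CC[C@H]12)C[C@@]1(O)C[C@@H]3C(=O)[C:7]1=[CH2:9].C[CH:1]C>>CC1(C)CCC[C@@]2(C)C3=C(CC[C@H]12)C[C@@]1(O)C[C@@H]3C(=O)[C:7]1[CH2:9][CH:1](C)C`.

As drawn, the step is an addition of a carbon radical to the unsubstituted end of an alkene that bears a carbonyl group.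

Which bonds have to change? One bond forms, C9-C1, and none breaks. C9-C7 turns into a single bond. In the product as drawn, the unpaired electron stands on C7, between the carbonyl carbon and the carbon with the hydroxyl group.

How long are these two bonds at the saddle point, and how do they stand beside the drawn structures on either side? The optimised saddle point has C9-C1 measuring 2.38 Å in the transition state, alongside C9-C7 at 1.35 Å at the transition state. Those lengths stand beside a C9-C7 length of 1.32 Å at the reactant end of the path. The other side of the step shows C9-C7 measuring 1.48 Å in the path's last minimum and C9-C1 at 1.55 Å in the path's last minimum.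

What remains open is the energy: how high is the barrier, and where does the step finish?

Gas-phase free energy (298 K, 1 atm, Grimme's treatment of low modes) is meant, counted from the complex of the two partners. Both energies and geometries come from OrbMol v2, which is a neural network potential. The calculation finds a 3.7 kcal/mol barrier. The step closes with a -26.5 kcal/mol reaction energy, between the two end minima. The start is one located arrangement of the partners, in one conformer, which need not be the lowest. The potential mimics ωB97M-V in def2-TZVPD.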